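`[C:4]([CH2:5]C)(=[O:6])[NH:1][c:2]1[c:3](c2c(s1)CN(C(C)=O)CC2)C(OCC)=O`

Look first at what sits on the moving bond: C4 carries O6 and an ethyl group through C5, and N1 carries H1 and the thiophene carbon C2. A student asks what it costs to spin that bond.

`[C:4]([CH2:5]C)(=[O:6])[NH:1][c:2]1[c:3](c2c(s1)CN(C(C)=O)CC2)C(OCC)=O`

The moving part is C4-N1, which joins those two sets of groups. The step is a rotation about the bond from carbon to nitrogen in an N-aryl amide. The side of O6 is held by C2 at the start and by H1 at the end. Now for the numbers and where they come from. Behind coordinates and energies stands OrbMol v2, a neural network potential.

The forecaster read the start as a particularly stable minimum, with H1 hydrogen-bonded to the ester carbonyl on C3 and O6 held near the ring sulfur by a weak attraction. At the end, it pictured C5 pushed toward C2 and the sulfur, the sulfur contact lost and O6 brought nearer the ester oxygen, while the hydrogen bond largely survived. It therefore placed the end above the start by more than a plain anilide gives. For the barrier, it reasoned that the overlap between the nitrogen lone pair and the carbonyl had to break, and it began from the cost in a simple secondary amide. It then went below that cost, as the thiophene and its ester accepted the lone pair, weakening the amide resonance at the start and stabilising the saddle, although the lost sulfur contact pushed the other way. At the saddle, it saw the moving bond losing its double-bond character and the nitrogen pyramidalizing, which stretched that bond.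

The scale is gas-phase electronic energy, from the starting minimum. The turn costs a barrier of 17.9 kcal/mol. The path was followed from a single starting conformer. The step ends 8.3 kcal/mol above its start. The end faces a barrier of 9.6 kcal/mol for the way back. The forecast of 15.0 kcal/mol for the barrier turned out 2.9 kcal/mol too low. For the end minus the start the guess stood at 5.5 kcal/mol, 2.8 kcal/mol too low. The potential was fitted to ωB97M-V with def2-TZVPD.

Now follow the atoms through the turn. The torsion angle O6-C4-N1-H1 is about 180° at the start, 72° in the transition state and about 0° at the end. The dihedral angle O6-C4-N1-C2 runs from about 0° through -71° in the transition state to about 180°. At the saddle point both groups on N1 lean toward O6, one on each face of the carbonyl plane. C4-N1 stands at 1.45 Å in the transition structure, against 1.37 Å at the start and 1.39 Å at the end. On the axis at the saddle point the forecaster said 1.44 Å, which is 0.01 Å too short. C4-O6 passes from 1.22 Å at the start to 1.20 Å at the transition state and to 1.21 Å at the end. At the start the sum of the three bond angles at N1 is 360°, at the saddle point about 350°, at the end 360°. At the start the departure from flat about C2-N1 is about 0°, at the saddle point about 20°, at the end about 5°. A turn about C4-C5 comes with the motion. Only one of the two ways over the top was computed.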